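Read from left to right, the structures place a chlorine on one end of the first molecule and a phenyl ring on the other: `Cl[C:3]#[N+:4][N-:9]c1ccccc1.FC(F)(F)OC[C:7]#[CH:1]>>FC(F)(F)OC[c:7]1[c:3](Cl)[n:4][n:9](-c2ccccc2)[cH:1]1`. In the first molecule, C3 bears the chlorine and is triply bonded to N4, which carries a formal positive charge, while N9 carries a formal negative charge and the phenyl ring. In the second molecule, C7 and C1 are joined by a triple bond; C1 bears a hydrogen, and C7 bears a methylene group whose oxygen holds a trifluoromethyl group. As drawn, from left to right, this step is a 1,3-dipolar cycloaddition of a nitrile imine to an alkyne. C3-C7 and N9-C1 are the two new bonds. The product contains a ring of five atoms, with the chlorine on C3, the phenyl ring on N9 and the methylene group on C7.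

How high, then, is the barrier at this one saddle point? What number does each kind of energy assign to it, and from which starting point is that number counted?

Energies are given in electronic energy at ωB97M-V/def2-TZVP//B3LYP-D3(BJ)/def2-SVP in the gas phase, unless something else is named, and a barrier is counted from the separated molecules. The calculation places the saddle point at a 3.5 kcal/mol barrier in electronic energy above the separated molecules at ωB97M-V/def2-TZVP//B3LYP-D3(BJ)/def2-SVP in the gas phase. Zero-point energy is the vibrational energy that a molecule retains even in its lowest vibrational state, a term that the bare electronic energy leaves out. The next kind of energy brings a 3.9 kcal/mol barrier in electronic energy with zero-point energy above the separated molecules at ωB97M-V/def2-TZVP//B3LYP-D3(BJ)/def2-SVP in the gas phase. The saddle point then shows a 3.8 kcal/mol barrier in enthalpy above the separated molecules at ωB97M-V/def2-TZVP//B3LYP-D3(BJ)/def2-SVP in the gas phase. The following entry for this saddle point is a 16.0 kcal/mol barrier in free energy (harmonic, 1 atm) above the separated molecules at ωB97M-V/def2-TZVP//B3LYP-D3(BJ)/def2-SVP in the gas phase. Going from electronic energy to free energy (harmonic, 1 atm) at B3LYP-D3(BJ)/def2-SVP in the gas phase raises the barrier, counted from the separated molecules, by 12.5 kcal/mol. The treatment of the low modes comes next, with a 17.6 kcal/mol barrier in free energy (low modes after Grimme, 1 atm) above the separated molecules at ωB97M-V/def2-TZVP//B3LYP-D3(BJ)/def2-SVP in the gas phase. A change of standard state leaves a 14.1 kcal/mol barrier in free energy (harmonic, 1 M) above the separated molecules at ωB97M-V/def2-TZVP//B3LYP-D3(BJ)/def2-SVP in the gas phase and a 15.7 kcal/mol barrier in free energy (low modes after Grimme, 1 M) above the separated molecules at ωB97M-V/def2-TZVP//B3LYP-D3(BJ)/def2-SVP in the gas phase.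

Each of these numbers starts from the two molecules apart. The two partners also form a complex, and the count can begin there. From that minimum, the same saddle point stands at a 9.6 kcal/mol barrier in electronic energy above the complex of the two partners at ωB97M-V/def2-TZVP//B3LYP-D3(BJ)/def2-SVP in the gas phase. Its free-energy counterpart is a 10.1 kcal/mol barrier in free energy (low modes after Grimme, 1 atm) above the complex of the two partners at ωB97M-V/def2-TZVP//B3LYP-D3(BJ)/def2-SVP in the gas phase. How far apart do the two zeros lie? Counted from the complex of the two partners the barrier in electronic energy at B3LYP-D3(BJ)/def2-SVP in the gas phase is 8.4 kcal/mol higher than counted from the separated molecules. One caution: in a basis of this size each partner borrows the other's basis functions once the two are close, which lowers the complex and the transition state by a few kcal/mol against the separated molecules (basis-set superposition).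

Now to where the step leads. The path has a reaction energy in electronic energy between the minima at the two ends of the path at B3LYP-D3(BJ)/def2-SVP in the gas phase that comes to -108.0 kcal/mol. The step has a reaction energy in electronic energy between the minima at the two ends of the path at ωB97M-V/def2-TZVP//B3LYP-D3(BJ)/def2-SVP in the gas phase that comes to -113.3 kcal/mol.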